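Which bonds are made and broken in `CO[C:4]1=[CH:9][C@@H:6]2[O:3][C:7](=O)[C@H:11]1[C:1](C)=[C:10]2C=O>>CO[c:4]1[cH:9][cH:6][c:10](C=O)[c:1](C)[cH:11]1.O=[C:7]=[O:3]`, and what barrier does this step have?

As drawn, from left to right, this step is a retro-Diels-Alder loss of carbon dioxide from the bicyclic adduct of a 2-pyrone and an alkyne.

C11-C7 and C6-O3 have to break, and no bond has to be made between atoms that are apart in the reactant. The reactant is a six-membered carbon ring running C4, C9, C6, C10, C1, C11, with double bonds at C4-C9 and C1-C10. A bridge of two atoms spans this ring from C6 to C11: O3 is bonded to C6, and C7, which carries the carbonyl oxygen, is bonded to C11. C6 and C11 each bear one hydrogen. C4 bears the methoxy group, C9 a hydrogen, C1 the methyl group and C10 the formyl group. In `CO[c:4]1[cH:9][cH:6][c:10](C=O)[c:1](C)[cH:11]1` the six ring carbons form a benzene ring, in which C6 and C11 each bear a hydrogen and no bridge atom. O3-C7 rises to a double bond, and the bridge leaves as `O=[C:7]=[O:3]`, with C7 between its two oxygens.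

Barriers from the reactant at its lowest located minimum, in electronic energy, in the gas phase, on geometries optimised at B3LYP-D3(BJ)/def2-SVP.

At M06-2X/def2-TZVP this step's barrier is 19.4 kcal/mol, at ωB97M-V/def2-TZVP 18.5 kcal/mol: a move by -0.9 kcal/mol.

Its class, 357 steps computed alike, has a median of -0.4 kcal/mol for that change, with eight of ten from -0.7 kcal/mol to -0.1 kcal/mol: this step lies under the lower end of that span.

What carries over to a next step computed alike is the barrier at M06-2X/def2-TZVP plus the class's median, with an allowance of 0.3 kcal/mol, as an estimate of the barrier at ωB97M-V/def2-TZVP: eight of ten or more of the counted steps lay inside.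

Taken as it is, this step's barrier at M06-2X/def2-TZVP misses the one at ωB97M-V/def2-TZVP by 0.9 kcal/mol; with the median added it reads 19.0 kcal/mol and misses by 0.5 kcal/mol: outside the allowance.

This step belongs to the 357 steps counted.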